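Notes to self, starting from what hangs on the reacting atoms in `COC[C:3]1=[C:9](C)[N:6](C)[C:4](=[O:1])[C:2]1=O>>COC[C:3](/[C:9](C)=[N:6]/C)=[C:2]=O.[C-:4]#[O+:1]`: C3 carries a methoxymethyl group, C9 a methyl group, N6 another methyl group, C2 a ketone oxygen, and C4 carries O1.

The step drawn here, read from left to right, is a loss of carbon monoxide from a pyrrole-2,3-dione to an imidoylketene.

The reactant ring has five atoms: C2, C3, C9, N6 and C4. C3 and C9 share the ring's carbon-carbon double bond. N6 is tied to C4, whose carbonyl makes the ring's amide, and C4 is tied to C2, the ketone carbon, so the two carbonyl carbons stand side by side. None of the ring atoms bears a hydrogen.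

C4 is bonded to three atoms as drawn: N6, C2 and O1. Its two ring bonds, N6-C4 and C4-C2, both break in this step, and that frees C4 with O1 as the second product. C4-O1, a double bond in the reactant, is a triple bond in carbon monoxide, drawn with a formal minus on C4 and a formal plus on O1. The ring is open now, and the chain runs from C2 through C3 and C9 to N6. The other three changes of order sit along that chain. N6-C9, a single bond in the ring, rises to a double bond: this is an imine, with the methyl groups on N6 and C9 still in place. C3-C9 drops to a single bond. C2-C3 rises to a double bond: this is the ketene, with C2 bearing its oxygen and C3 bearing the methoxymethyl group and C9. The methoxymethyl group itself keeps all its bonds.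

Geometries from B3LYP-D3(BJ)/def2-SVP; on them electronic energies in the gas phase, barriers from the reactant at its lowest located minimum.

Between M06-2X/def2-TZVP and ωB97M-V/def2-TZVP this step's barrier moves by +0.3 kcal/mol: from 45.2 kcal/mol to 45.5 kcal/mol.

The 176 steps of its class computed alike show +0.1 kcal/mol in the median for that change, eight of ten between -0.3 kcal/mol and +0.5 kcal/mol: this step lies inside that span.

The class's median move, +0.1 kcal/mol, is small: what counts on a next step of this class computed alike is the allowance: the barrier at M06-2X/def2-TZVP with the median added came within 0.4 kcal/mol of the barrier at ωB97M-V/def2-TZVP in eight of ten or more of these steps.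

For this step too the sum came within the allowance: 45.3 kcal/mol, 0.2 kcal/mol from its barrier at ωB97M-V/def2-TZVP; taken as it is, the barrier at M06-2X/def2-TZVP misses that at ωB97M-V/def2-TZVP by 0.3 kcal/mol; this step is one of the 176 steps counted.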